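In `CN1[CH2:7][C:4](c2cccc(F)c2)=[C:3](C)[CH2:6]1>>Cn1[cH:7][c:4](-c2cccc(F)c2)[c:3](C)[cH:6]1.[H][H]` the bonds to be made and broken are few: H7-C7 breaks, C6-H6 breaks, and H7-H6 forms. Two bonds are lost and one is made, and the two hydrogens leave the ring as a single molecule.

Where do these hydrogens stand at the start? The reactant `C[C:3]1=[C:4](c2cccc(F)c2)[CH2:7]N(C)[CH2:6]1` is a five-membered ring of the nitrogen, C7, C4, C3 and C6. The nitrogen bears a methyl group and is bonded to both C7 and C6. These two ring carbons are methylene carbons: H7 is one of the two hydrogens on C7, and H6 is one of the two on C6. The hydrogens that meet thus start on different carbons, and those carbons are linked through the nitrogen on one side of the ring and through C4 and C3 on the other.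

What lies between them on that other side? C4 and C3 are joined by the one double bond of the ring as drawn. C4 bears a fluorophenyl group, with the fluorine meta to the ring link, and C3 bears a methyl group. Neither carbon carries a hydrogen, in the reactant or in the product.

What becomes of the ring? C7-C4 rises to a double bond, C3-C6 rises to a double bond, and C4-C3 drops to a single bond. The product `C[c:3]1[cH:6]n(C)[cH:7][c:4]1-c1cccc(F)c1` has the same five ring atoms and two ring double bonds as drawn, and C7 and C6 each keep one hydrogen. The other product is `[H][H]`. The methyl group on the nitrogen, the methyl group on C3 and the fluorophenyl group on C4 stay where they were, and the two ring bonds to the nitrogen are drawn single on both sides.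

What does it cost to take both hydrogens off the ring in this one step?

Energies are electronic, at B3LYP-D3(BJ)/def2-SVP; the barrier is counted from the minimum at the reactant end of the path; each number in a solvent rests on single points at the gas-phase geometries and is set against the gas phase; 0.5 kcal/mol or less counts as about the same. The calculation finds a barrier of 45.7 kcal/mol in the gas phase for the loss of H7 and H6 from the ring.

With the conductor-like model, acetonitrile lowers the barrier by 1.1 kcal/mol; toluene lowers it by 0.6 kcal/mol. With SMD, acetonitrile lowers the barrier by 0.9 kcal/mol; toluene lowers it by 0.2 kcal/mol: the second counts as about the same as in the gas phase. For each solvent the two continuum models, the conductor-like one and SMD, give barriers within 0.5 kcal/mol of each other.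

Charges are IAO charges. The named atoms are the ring carbons C7, C4, C3 and C6 and the hydrogens H7 and H6, and at them H7-C7 breaks, C6-H6 breaks, H7-H6 forms, C7-C4 and C3-C6 rise to double bonds, and C4-C3 drops to a single bond. Signs aside, the named atoms bear 0.23 e less charge at the transition state than at the reactant end of the path. In every 100 steps computed alike whose named atoms bear over 0.10 e less charge, signs aside, at the transition state, acetonitrile in the conductor-like model lowers the barrier in 31, raises it in 34 and leaves it about the same in 35: this step belongs to the 31 with the lower barrier; in SMD acetonitrile lowers this step's barrier.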